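Which groups sit on the reacting atoms, and what do they have to do? The reaction as drawn is `FC(F)[CH2:9][OH:6].C/[N:4]=[CH:2]/c1cc(F)cc(F)c1>>FC(F)[CH:9]=[O:6].C[NH:4][CH2:2]c1cc(F)cc(F)c1`. The alcohol `[OH:6][CH2:9]C(F)F` carries a difluoromethyl group on C9, and the imine carries a methyl group on N4. Two bonds form, H9-C2 and H6-N4, and two break, H9-C9 and O6-H6. The one change sits on C2, an atom of a forming bond: a 3,5-difluorophenyl ring in the imine above, a tert-butyl group in `C/N=C/C(C)(C)C`.

What can be inferred from that alone? The forecaster reasoned that the two fluorine atoms would pull electron density from the ring and make C2 a better hydride acceptor. The tert-butyl group should release electron density into C2, and its three methyl groups should get in the way of the approaching alcohol. The forecaster judged that the partial loss of conjugation with the ring would weigh less. One would therefore expect the 3,5-difluorophenyl member to have the lower barrier, by a moderate gap that the forecaster guessed in kilocalories per mole.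

Unless something else is named, barriers are counted from the separated molecules and given in electronic energy, in the gas phase, at ωB97M-V/def2-TZVP//B3LYP-D3(BJ)/def2-SVP. On the order of the two members, the blind forecast that the 3,5-difluorophenyl member would have the lower barrier does not hold: the barrier in electronic energy above the separated molecules at ωB97M-V/def2-TZVP//B3LYP-D3(BJ)/def2-SVP in the gas phase for the tert-butyl member, 27.8 kcal/mol, is lower than that for the 3,5-difluorophenyl member, 30.2 kcal/mol. In the calculation, the barrier in electronic energy above the separated molecules at ωB97M-V/def2-TZVP//B3LYP-D3(BJ)/def2-SVP in the gas phase of the 3,5-difluorophenyl member lies 2.4 kcal/mol above that of the tert-butyl member. The blind forecast of 4.0 kcal/mol for the gap by which the 3,5-difluorophenyl member would lie below the other, both barriers taken in electronic energy above the separated molecules at ωB97M-V/def2-TZVP//B3LYP-D3(BJ)/def2-SVP in the gas phase, came out 6.4 kcal/mol too large. One more check on the same two barriers: the barrier in electronic energy above the separated molecules at B3LYP-D3(BJ)/def2-SVP in the gas phase for the tert-butyl member, 16.4 kcal/mol, is lower than that for the 3,5-difluorophenyl member, 19.0 kcal/mol.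

What has to be known next is what happens at each transition state. Bond orders are Wiberg bond orders in the IAO basis, at B3LYP-D3(BJ)/def2-SVP. The varied group stands on C2. The bond to ask about is H9-C2, then the other three. The calculation gives lengths of 1.54 Å for H9-C2 and 1.09 Å for H6-N4 and 1.27 Å for H9-C9 and 1.50 Å for O6-H6 at the transition state of the tert-butyl member. Beside these stand lengths of 1.51 Å for H9-C2 and 1.07 Å for H6-N4 and 1.29 Å for H9-C9 and 1.56 Å for O6-H6 at the transition state of the 3,5-difluorophenyl member. Do these figures tell the two members apart? The two members are about the same in the H9-C2 distance, the H6-N4 distance, the H9-C9 distance, the mean share of their change in bond order that the four forming and breaking bonds have made and the synchronicity, all at the transition state.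

Where on the path do the two saddle points stand? The transition state is central in both members. And how do the bonds compare inside each one? At the transition state of the tert-butyl member, O6-H6 is further along than H9-C2. H9-C9 and H9-C2 are about equally far along at the transition state of the tert-butyl member, and O6-H6 and H6-N4 are about equally far along at the transition state of the tert-butyl member. At the transition state of the 3,5-difluorophenyl member, H9-C2 is less advanced than O6-H6. H9-C9 and H9-C2 are about equally far along at the transition state of the 3,5-difluorophenyl member, and at the transition state of the 3,5-difluorophenyl member, O6-H6 and H6-N4 are about equally far along.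

Where does the step end? The reaction energy in electronic energy between the separate, relaxed molecules of the two sides at ωB97M-V/def2-TZVP//B3LYP-D3(BJ)/def2-SVP in the gas phase for the tert-butyl member, 4.8 kcal/mol, and that for the 3,5-difluorophenyl member, 5.7 kcal/mol, are about the same.

One distance is still open, the breaking O6-H6 bond. O6-H6 at the transition state of the tert-butyl member, 1.50 Å, is shorter than that bond at the transition state of the 3,5-difluorophenyl member, 1.56 Å. Does this distance go along with the barrier here? In this pair the lower barrier in electronic energy above the separated molecules at ωB97M-V/def2-TZVP//B3LYP-D3(BJ)/def2-SVP in the gas phase goes with the shorter O6-H6 distance at the transition state.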